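`C[C:3]1=[C:6](CC#N)[CH2:8][C:4](=[O:1])[CH2:7]1`

Which bonds have to be made and broken at C4, C7 and C8 when this reaction runs: `C[C:3]1=[C:6](CC#N)[CH2:8][C:4](=[O:1])[CH2:7]1>>C[C:3]([C:6](CC#N)=[CH2:8])=[CH2:7].[C-:4]#[O+:1]`?

As drawn, from left to right, this step is a cheletropic loss of carbon monoxide from a cyclic ketone to a diene.

Two bonds break: C8-C4 and C7-C4. Both belong to the carbonyl carbon C4, and they are its two links to the ring. No bond forms between atoms that were unconnected in the reactant; every other change is a change of order between atoms already joined.

Now look at the reactant itself. It is a five-membered ring built from C3, C6, C8, C4 and C7. C4 carries O1 as a ketone and stands between two methylene carbons, C7 and C8. The other two ring atoms, C3 and C6, are joined by a double bond. C3 carries a methyl group, and C6 carries a methylene bearing a cyano group. C7 is bonded to C3 and C8 to C6, so each carbon that loses C4 is attached directly to one end of that double bond.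

With those links in view, the remaining changes are easy to name. C8-C6 rises to a double bond, C3-C7 rises to a double bond, and C6-C3 drops to a single bond. C4-O1, drawn double in the ketone, is drawn triple in the carbon monoxide that departs, with a formal negative charge on C4 and a formal positive charge on O1. In the open-chain diene the ring is gone, and C7 and C8 are now its methylene ends.

Electronic energies in the gas phase, barriers from the reactant at its lowest located minimum; both levels on geometries from B3LYP-D3(BJ)/def2-SVP.

This step's barrier is 57.5 kcal/mol at B3LYP/def2-SVP and 55.9 kcal/mol at B3LYP-D3(BJ)/def2-SVP: it moves by -1.6 kcal/mol.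

For that change the class's median is -1.1 kcal/mol over 378 steps computed alike; eight of ten lie between -1.8 kcal/mol and -0.6 kcal/mol; this step lies inside that span.

Add the class's median to a barrier at B3LYP/def2-SVP: in eight of ten or more of these steps the sum lay within 0.7 kcal/mol of the barrier at B3LYP-D3(BJ)/def2-SVP; on a next step of the class allow for as much.

Tried on this step: 56.4 kcal/mol expected, 55.9 kcal/mol found at B3LYP-D3(BJ)/def2-SVP: off by 0.5 kcal/mol, inside the allowance.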